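Seeing `[c:3]1([Cl:2])c2c(cc(c1)OCCCc1cccnc1)ccn(CCC)c2=O.c1cc[n-:1]n1>>c1c(OCCCc2cnccc2)c[c:3](c2c(=O)n(CCC)ccc12)-[n:1]1cccn1.[Cl-:2]`, the forecaster judged that the ring would offer only modest activation.

The change drawn is an attack by an anionic nucleophile on a halogen-bearing aromatic carbon.

What would carry the incoming negative charge? The forecaster reasoned that the lactam carbonyl on the adjacent ring-fusion carbon could take up charge. It judged that the alkoxy group would do little either way. The forecaster concluded that one moderate acceptor and a good leaving group would give no stable addition intermediate. And what of the attacker? The forecaster thought the pyrazolide a delocalised and weakly basic anion, and it reasoned that this anion would be a mediocre nucleophile. The forecaster argued that the carbonyl oxygen would repel the incoming anion and offset part of the benefit of the acceptor. It expected chloride to leave reasonably easily. The forecaster inferred a figure for the barrier from these points. The forecaster pictured a transition state in which the new carbon-nitrogen bond would be well formed and the carbon-chlorine bond would be stretched.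

Those are reasons and no more. Three things have to be known: the height of the barrier and the length of each changing bond at the transition state. What, then, is the height?

The zero is the partners' complex, in gas-phase electronic energy, except where stated. OrbMol v2 (a neural network potential) gave both energies and geometries. The climb comes out as a barrier of 25.4 kcal/mol. The blind guess of 24.0 kcal/mol for the barrier lay 1.4 kcal/mol too low. One starting conformer stands behind the barrier.

What lies on the product side? The reaction as drawn has a reaction energy of -32.9 kcal/mol, from the first minimum to the last, the products lying together as one complex.

The bonds are next, and they need a yardstick. GFN2-xTB gave charges and Wiberg bond orders. Has charge moved between the two partners at the saddle point? The pyrazolide has given up charge at the saddle point, and the substrate has taken up charge at the saddle point. How much bonding do the two changing links carry in that same picture? The calculation assigns a bond order of 0.36 for C3-N1 at the saddle point and a bond order of 0.92 for C3-Cl2.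

Bond orders are one measure; what are the distances? For the new bond, the product has C3-N1 of length 1.42 Å at the product end, and the saddle point has a C3-N1 distance of 2.03 Å at the saddle. The forecast of 1.85 Å for C3-N1 proved 0.18 Å too short.

And the bond to chlorine? The reactant has C3-Cl2 of length 1.74 Å at the reactant end of the path, and the computed saddle point shows C3-Cl2 of length 1.78 Å in the transition state. The forecast of 2.10 Å for C3-Cl2 was 0.32 Å too long. The potential stands in for ωB97M-V with def2-TZVPD. To agree with DFT on steps of this kind, the energy of the saddle point was lowered by three tenths of a kcal/mol.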